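Bonds to make and break, by their labels, in `[CH3:3][OH:7].COC(OC)C(C)(C)[CH:4]=[O:5]>>[CH2:3]=[O:7].COC(OC)C(C)(C)[CH2:4][OH:5]`. The step drawn here, read from left to right, is an uncatalysed transfer of two hydrogens from an alcohol to a carbonyl group. H3-C4 and H7-O5 have to form; H3-C3 and O7-H7 have to break. All four are bonds to hydrogen, and two hydrogens are involved, H3 and H7. The alcohol is methanol: C3 carries three hydrogens, H3 among them, and has a single bond to O7, and O7 carries H7. Nothing else is attached to either atom. The carbonyl partner is an aldehyde. C4 has a double bond to O5 and carries one hydrogen of its own, and its remaining bond runs to a quaternary carbon. That quaternary carbon bears two methyl groups and a third carbon, an acetal carbon with one hydrogen and two methoxy groups. The methyl groups, the acetal carbon and its methoxy groups appear unchanged on both sides of the arrow. Neither reactant has a ring, and no atom in the reaction has a formal charge. H3 starts on carbon and stays on carbon, going from C3 to C4. H7 starts on oxygen and stays on oxygen, going from O7 to O5. C3-O7 rises to a double bond and C4-O5 drops to a single bond. New on the right of the arrow are formaldehyde, with two hydrogens left on C3, and a primary alcohol, where C4 now bears two hydrogens, the former H3 among them, and O5 bears the former H7. The geometries come from B3LYP-D3(BJ)/def2-SVP; the barriers, electronic energies in the gas phase, count from the separated molecules. This step's barrier reads 27.3 kcal/mol at M06-2X/def2-TZVP and 29.1 kcal/mol at ωB97M-V/def2-TZVP, a move by +1.8 kcal/mol. Its class, 92 steps computed alike, has a median of +1.3 kcal/mol for that change, with eight of ten from +0.9 kcal/mol to +1.6 kcal/mol: this step lies over the upper end of that span. The barrier at M06-2X/def2-TZVP with the class's median added came within 0.4 kcal/mol of the barrier at ωB97M-V/def2-TZVP in eight of ten or more of these steps: allow for as much on a next step of the class. For this step the sum did not come within the allowance: 28.6 kcal/mol, 0.5 kcal/mol from its barrier at ωB97M-V/def2-TZVP; without the median added the miss is 1.8 kcal/mol; this step is itself among the 92 steps counted.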